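`N#CC[C:4]#[N+:3][S-:6].FC(F)(F)/[N:8]=[CH:9]/c1ccccc1>>N#CC[C:4]1=[N:3][S:6][C@H:9](c2ccccc2)[N:8]1C(F)(F)F`

`[CH:4]#[N+:3][S-:6].FC(F)(F)/[N:8]=[CH:9]/c1ccccc1>>FC(F)(F)[N:8]1[CH:4]=[N:3][S:6][C@H:9]1c1ccccc1`

The two reactions shown share their class: either one, taken from left to right as drawn, is a 1,3-dipolar cycloaddition of a nitrile sulfide to an imine.

One change separates the two structures: the group on C4 of the nitrile sulfide is cyanomethyl in the cyanomethyl member and a single hydrogen atom in the hydrogen member. Each left-hand side holds two molecules, the nitrile sulfide and the imine. In the nitrile sulfide the chain runs C4, N3, S6, with a formal plus on N3 and a formal minus on S6. In the imine, N8 carries a trifluoromethyl group, and C9 carries a phenyl ring and a hydrogen atom. Each right-hand side is one neutral molecule with a five-membered ring. Ring order: C4, N3, S6, C9, N8, closing back on C4. Two bonds form, for both members alike: C4-N8 and S6-C9. No bond breaks as drawn. C4-N3 is triple on the left and double on the right. N8-C9 drops to a single bond. C9 ends up a stereocentre, drawn with one configuration. Now the changed group. C4 is itself an atom whose bonds change, and the group sits right on it on both sides: on the left at the end of the chain, on the right on a ring carbon bonded to N3 and N8. In the cyanomethyl member its methylene carbon is the atom attached to C4, and the cyano group stands beyond that methylene.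

Two reaction energies within 1.0 kcal/mol of each other are too close to call; otherwise the more negative one is named as the lower; the structures of reactants and products were optimised once, at B3LYP-D3(BJ)/def2-SVP, and both levels use them; right-hand side less left-hand side, taken between the separate, relaxed molecules of the two sides: that is either member's reaction energy; the four reaction energies are electronic energies, computed for the gas phase.

At B3LYP/def2-SVP, -29.2 kcal/mol is computed as the reaction energy of the cyanomethyl member, -30.4 kcal/mol as that of the hydrogen member; the hydrogen member's reaction energy is the lower of the two, by 1.2 kcal/mol.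

At B3LYP-D3(BJ)/def2-SVP the reaction energy of the cyanomethyl member is -41.1 kcal/mol and that of the hydrogen member -38.8 kcal/mol; the two differ by 2.3 kcal/mol, with the cyanomethyl member the lower.

The difference, the hydrogen member's reaction energy less the cyanomethyl member's, is itself a reaction energy: that of a formal exchange, the hydrogen member's reaction run forwards and the cyanomethyl member's run backwards.

The cyanomethyl member's reaction energy shifts by -11.9 kcal/mol between B3LYP/def2-SVP and B3LYP-D3(BJ)/def2-SVP; the hydrogen member's shifts by -8.4 kcal/mol; the difference reads -1.2 kcal/mol at B3LYP/def2-SVP and +2.3 kcal/mol at B3LYP-D3(BJ)/def2-SVP and so changes by 3.5 kcal/mol.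

The count for this class covers 67 pairs built from 56 reactions: signs aside, the median is 9.8 kcal/mol for a reaction energy's shift and 1.6 kcal/mol for a difference's change, and 2.1 kcal/mol bounds the change in eight pairs out of ten; a lower member can be named at B3LYP/def2-SVP in 47 pairs: at B3LYP-D3(BJ)/def2-SVP the same member is lower in 39, the other in 1, and the call is too close in 7; that count includes this pair.

In the case of one more pair from this class, no correction is applied: the difference at B3LYP/def2-SVP is taken over at B3LYP-D3(BJ)/def2-SVP, and eight times out of ten that misses by 2.1 kcal/mol or less; the ranking is kept in 39 of 47 ranked pairs; one reaction energy alone shifts by 9.8 kcal/mol in the median, at least double the 1.6 kcal/mol of a difference; the 2.1 kcal/mol reflects how the differences scatter, not how accurate either level is.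

This pair: a change of 3.5 kcal/mol in the difference, outside the 2.1 kcal/mol that covers eight pairs in ten; the lower member changes: the hydrogen member at B3LYP/def2-SVP, the cyanomethyl member at B3LYP-D3(BJ)/def2-SVP.

How often such an estimate holds was counted on some computed cases of the class; for further cases it may hold less often.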